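`N#C[C:2]#[N+:4][O-:5].CC[C:9](C)=[S:8]`

Two new bonds have to be made, C2-S8 and O5-C9. The drawing shows no bond that is lost outright: S8-C9 drops to a single bond, and C2-N4 drops to a double bond. The reaction as drawn is `N#C[C:2]#[N+:4][O-:5].CC[C:9](C)=[S:8]>>CC[C@@:9]1(C)[O:5][N:4]=[C:2](C#N)[S:8]1`. The step drawn here, read from left to right, is a 1,3-dipolar cycloaddition of a nitrile oxide to a thiocarbonyl group.

On the left, C2 carries the cyano group and is triply bonded to N4, which bears a formal positive charge. N4 is singly bonded to O5, which bears a formal negative charge. C2 and O5 are thus the two ends of the chain C2, N4, O5. In the thiocarbonyl partner, C9 carries a methyl group and an ethyl group and is doubly bonded to S8. S8 attaches to C2 and C9 attaches to O5, so each end of the chain takes one new bond. The product is a five-membered ring holding one sulfur, one oxygen, one nitrogen and two carbons. Read around the ring, the atoms run C9, O5, N4, C2, S8 and back to C9. The formal charges on N4 and O5 are gone on the right, C2 still carries the cyano group, and C9 still carries its methyl and ethyl groups. C9 is now a stereocentre. N4-O5 is drawn as a single bond on both sides.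

Unless something else is named, an energy here is an electronic energy at B3LYP-D3(BJ)/def2-SVP in the gas phase and a barrier is counted from the complex of the two partners. In the same way, by bond order is meant the Wiberg bond order in the IAO basis. Along the path, the atoms to look at are C2 and S8, then O5 and C9. At 25% of the stretch of the path in which the bonds change, the electronic energy at B3LYP-D3(BJ)/def2-SVP in the gas phase is 9.2 kcal/mol above the complex of the two partners, with C2-S8 at 2.44 Å (bond order 0.27), O5-C9 at 2.52 Å (0.14).

Where does the transition state lie? The transition state is reached at 26% of the stretch of the path in which the bonds change. How high is the barrier? The calculation gives a barrier that comes to 9.2 kcal/mol above the complex of the two partners, in electronic energy at B3LYP-D3(BJ)/def2-SVP in the gas phase. Beside it stands a barrier that comes to 10.9 kcal/mol above the complex of the two partners, in electronic energy at ωB97M-V/def2-TZVP//B3LYP-D3(BJ)/def2-SVP in the gas phase. How far have the two forming bonds come at the transition state? The two forming bonds have made 22% of their change in bond order at the transition state, on average: by that measure (under 40% early, over 60% late) it is early; where it lies on the way, in per cent of the stretch, is another measure.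

Do C2-S8 and O5-C9 change together or one after the other? Along the path O5-C9 lags behind C2-S8. In numbers, C2-S8 has made half of its change by 42% of the stretch of the path in which the bonds change, and O5-C9 has made half of its change by 61% of that stretch. The path has a single stage.

Now C2-S8 and O5-C9 again. At 99% of the stretch of the path in which the bonds change, the electronic energy at B3LYP-D3(BJ)/def2-SVP in the gas phase is 28.6 kcal/mol below the complex of the two partners, with C2-S8 at 1.81 Å (bond order 1.00), O5-C9 at 1.56 Å (0.83). The path goes on beyond the point at 99% of that stretch: the energy there is still 3.6 kcal/mol above the minimum at the product end of the path. For the step as drawn, the computed figure is a reaction energy of -32.2 kcal/mol between the minima at the two ends of the path, in electronic energy at B3LYP-D3(BJ)/def2-SVP in the gas phase. This step's reaction energy is better taken from ωB97M-V/def2-TZVP, which on the same geometries gives -44.5 kcal/mol.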